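In the step `Clc1ccccc1[C:3]#[N+:7][O-:1].COC(=O)[C:9]#[C:4]C(F)(F)F>>COC(=O)[c:9]1[c:3](-c2ccccc2Cl)[n:7][o:1][c:4]1C(F)(F)F`, which bonds change between the labelled atoms, what barrier does the calculation give, and what does that barrier say for a next step of the same class?

As drawn, from left to right, this step is a 1,3-dipolar cycloaddition of a nitrile oxide to an alkyne.

Two bonds have to be made, C3-C9 and O1-C4, and none has to be broken outright. Three bonds stay in place and change in order: N7-O1, C3-N7 and C9-C4.

The nitrile oxide `[O-:1][N+:7]#[C:3]c1ccccc1Cl` is a chain of three atoms, C3, N7 and O1. As drawn, C3 is triple-bonded to N7, N7 bears a formal positive charge, and O1 is singly bonded to N7 and bears a formal negative charge. C3 also carries a phenyl ring, with chlorine on the ring carbon next to the one bonded to C3.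

The alkyne `COC(=O)[C:9]#[C:4]C(F)(F)F` has C9 triple-bonded to C4, and neither of these carbons bears a hydrogen. C9 carries a methyl ester group through its carbonyl carbon, and C4 carries a trifluoromethyl group.

The step as drawn pairs the ends in one way: C3 is joined to the ester-bearing C9, and O1 to the trifluoromethyl-bearing C4. C3, C9 and C4 each have two neighbours in the reactants and three in the product. C3-N7 drops to a double bond, and C9-C4 drops to a double bond.

The product `COC(=O)[c:9]1[c:3](-c2ccccc2Cl)[n:7][o:1][c:4]1C(F)(F)F` has one new ring of five atoms, closed by C3-C9 and O1-C4. C3, C9 and C4 keep their substituents, and N7 and O1 no longer carry formal charges.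

Electronic energies in the gas phase, barriers from the separated molecules; both levels on geometries from B3LYP-D3(BJ)/def2-SVP.

This step's barrier is 14.8 kcal/mol at B3LYP/def2-SVP and 3.6 kcal/mol at B3LYP-D3(BJ)/def2-SVP: it moves by -11.2 kcal/mol.

That move has a median of -6.8 kcal/mol in its class (111 steps computed alike) and runs from -8.5 kcal/mol to -5.2 kcal/mol in eight of ten: this step lies under the lower end of that span.

A next step of this class computed alike: its barrier at B3LYP/def2-SVP plus the class's median, give or take 1.7 kcal/mol, is what to expect at B3LYP-D3(BJ)/def2-SVP: it held in eight of ten or more of these steps.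

On this step itself 14.8 kcal/mol with the median added gives 8.0 kcal/mol, 4.4 kcal/mol from the 3.6 kcal/mol at B3LYP-D3(BJ)/def2-SVP: outside that allowance; taken as it is, the barrier at B3LYP/def2-SVP misses that at B3LYP-D3(BJ)/def2-SVP by 11.2 kcal/mol; this step is itself among the 111 steps counted.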